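`C/[C:4](C(=O)C(F)(F)F)=[S+:8]\[O-:6].CC(=O)[C:1]#[CH:7]`

I start with the ring: five atoms, C4, S8, O6, C7 and C1, and here is the drawing that holds them: `C/[C:4](C(=O)C(F)(F)F)=[S+:8]\[O-:6].CC(=O)[C:1]#[CH:7]>>CC(=O)[C:1]1=[CH:7][O:6][S:8][C@:4]1(C)C(=O)C(F)(F)F`. As drawn, from left to right, this step is a 1,3-dipolar cycloaddition of a sulfine (a thiocarbonyl oxide) to an alkyne. This sulfine has two forms, and this step starts from the one with the larger group on carbon across from the oxygen; its barrier and reaction energy count from that form alone. Partner A is `C/[C:4](=[S+:8]\[O-:6])C(=O)C(F)(F)F`, which bears C4, O6 and S8, and partner B is `[CH:7]#[C:1]C(C)=O`, which bears C1 and C7.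

Now the bookkeeping. Two bonds have to form: C4-C1 and O6-C7. C4-S8 drops to a single bond. C1-C7 is drawn triple in partner B and double in the product. S8 carries a formal plus charge and O6 a formal minus charge in partner A, and the product carries neither. Next, the neighbours. C4 bears a methyl group and a carbonyl group capped by a trifluoromethyl group. C1 bears an acetyl group. C7 bears one hydrogen.

What is open? I see four things: the shape of the saddle point, the flow of charge, the height of the barrier and the end of the step.

I take the geometry. The optimised structure has 2.41 Å for C4-C1 and 1.89 Å for O6-C7 at the transition state. The finished ring has C4-C1 at 1.52 Å at the product end of the path and O6-C7 at 1.34 Å.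

How far has each new bond come? I need a measure for that, and I fix it now: by bond order is meant the Wiberg bond order in the IAO basis, by charge the IAO charge, at B3LYP-D3(BJ)/def2-SVP. The bond order of C4-C1 at the transition state, 0.25, is smaller than that of O6-C7, 0.44. C4-C1 has covered 25% of the way to its product bond order at the transition state, and O6-C7 has covered 39% of the way to its product bond order. The two forming bonds have made 32% of their change in bond order on average. I note a synchronicity of 0.79 at the transition state.

And the old bonds at that point? I read a bond order of 1.30 for C4-S8 at the transition state, a bond order of 2.37 for C1-C7 and a bond order of 1.12 for S8-O6.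

Where does this point lie between the two ends? The transition state is early. I also settle the shape of the route: the path runs in one stage.

Does either partner hand electrons to the other? I look at the two fragments, and they carry a net charge of 0.02 e on partner A at the transition state and a net charge of -0.02 e on partner B at the transition state. What about the formal minus charge on the oxygen? O6 goes from -0.74 e on O6 at the reactant end of the path to -0.61 e on O6 at the transition state.

Now the cost. What follows is electronic energy at ωB97M-V/def2-TZVP on geometries from B3LYP-D3(BJ)/def2-SVP in the gas phase, with each barrier counted from the complex of the two partners, wherever nothing else is named. How high is the climb? The calculation gives a 28.6 kcal/mol barrier in electronic energy above the complex of the two partners at ωB97M-V/def2-TZVP//B3LYP-D3(BJ)/def2-SVP in the gas phase.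

Where does the step end? The closed ring comes out with a reaction energy of -49.4 kcal/mol in electronic energy between the minima at the two ends of the path at ωB97M-V/def2-TZVP//B3LYP-D3(BJ)/def2-SVP in the gas phase.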